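Every bond in this molecule stays in place on both sides of the step, and every atom keeps its neighbours. A student asks: what does it cost this ring to leave its chair? Start from the drawing.

`c1n(ccc1)-c1ccc(cc1)Sc1c[c:5]([C:4]2([CH2:2][CH2:6][O:3][CH2:8][CH2:1]2)[C:7](=O)N)ccc1`

Read the ring as C2-C6-O3-C8-C1-C4, with C4 bonded back to C2 to close it. O3 sits across the ring from the quaternary carbon C4, and C1, C2, C6 and C8 each carry two hydrogens. C4 bears the amide carbon C7 and the aryl carbon C5, and that aryl ring leads through a sulfur bridge to a second benzene ring ending in a pyrrole. No bond forms or breaks: this is a tetrahydropyran ring passing out of its chair. The moving part is the ring itself, with the amide and the aryl arm attached at C4. Both energies and geometries were obtained with a neural network potential named OrbMol v2. The chair is the one in which C7 on C4 is axial and C5 on C4 is equatorial. A chair with an axial group need not be the lower of the ring's two chairs. The ring starts as a chair and finishes as a boat-like form. A forecast came first, drawn from the picture and the motion alone.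

The forecaster began at the crest, reasoning that the ring had to pass through a half-chair-like shape with several ring torsions forced towards eclipsing, and that O3, with no hydrogens and softer torsions, would ease that cost a little even as its shorter bonds tightened the ring. Next the forecaster turned to the quaternary centre C4, judging that the axial amide carbon C7 pressed on the axial hydrogens at C8 and C6 and left the start already somewhat strained. Leaving the chair relieved part of that pressure, the forecaster reasoned, which would bring down both the crest and the end relative to the start. The forecaster also held that the geminal pair at C4 widened the angles there and resisted eclipsing around C1-C4 and C2-C4, which kept the crest from coming down by much. The bigger effect was placed at the end, where the forecaster pictured a boat-like form with C4 and O3 raised and the amide leaning over the ring until its nitrogen hydrogen reached O3, an internal hydrogen bond that a gas-phase calculation rewards. The equatorial aryl group and the distant sulfide-pyrrole arm were judged spectators, apart from small contacts between atoms.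

Now the calculation, taking the crest first and then the far side. The measure is gas-phase electronic energy, from the starting minimum, where nothing else is named. The ring pays a climb of 10.2 kcal/mol in electronic energy to the saddle point, and it also faces a barrier of 9.8 kcal/mol in free energy at 298 K, low modes treated after Grimme. The path was followed from one starting conformer. For the barrier in electronic energy the forecast stood at 9.6 kcal/mol, 0.6 kcal/mol too low. The second minimum sits 6.0 kcal/mol above the first in electronic energy. In free energy at 298 K the end lies at 5.6 kcal/mol against the start. The guess for the end minus the start in electronic energy, 3.8 kcal/mol, proved 2.2 kcal/mol too low. That end leaves 4.2 kcal/mol in electronic energy for the reverse step. The potential approximates ωB97M-V/def2-TZVPD. The total pucker of the ring is 0.57 Å in the chair, 0.57 Å at the transition state and 0.77 Å in the boat-like form. The opposite chair lies beyond this step and was left out.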